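The ring of atoms in which the bonds change is read from the reaction `[CH2:2]=[CH:4][CH:6]=[CH2:5].O=C1OC[CH:9]=[CH:1]1>>O=C1OC[C@@H:9]2[CH2:5][CH:6]=[CH:4][CH2:2][C@H:1]12`: it holds the six reacting atoms C1, C2, C4, C6, C5 and C9. As drawn, from left to right, this step is a Diels-Alder reaction. The left side has two molecules. The diene `[CH2:2]=[CH:4][CH:6]=[CH2:5]` is an open chain of four carbons, with methylene ends at C2 and C5, inner carbons at C4 and C6, and double bonds at C2-C4 and C6-C5. The dienophile `O=C1OC[CH:9]=[CH:1]1` is a five-membered cyclic ester with its ring double bond at C1-C9. C1 carries the ester carbonyl carbon and one hydrogen. C9 carries the ring methylene, which is bonded to the ring oxygen, and one hydrogen. The right side has the single molecule `O=C1OC[C@@H:9]2[CH2:5][CH:6]=[CH:4][CH2:2][C@H:1]12`, in which a six-membered carbon ring shares C1 and C9 with the five-membered ester ring. Two bonds form: C2-C1 is a new bond, and C5-C9 is a new bond. C2-C4 drops to a single bond, as do C6-C5 and C1-C9. C4-C6 rises to a double bond. C1 and C9 are stereocentres in the product as drawn. The transition state is endo: the rest of the dienophile's ring points towards C4 and C6. The class is one in which two molecules become one; a single level serves throughout, B3LYP-D3(BJ)/def2-SVP in the gas phase, for geometries and harmonic frequencies too; both reaction energies are taken between the separate, relaxed molecules of the two sides, the reactant side's energy being taken off the product side's. For this step the calculation gives a reaction energy of -43.9 kcal/mol in electronic energy and of -38.2 kcal/mol with zero-point energy: its correction is +5.7 kcal/mol. Zero-point energy is what vibrations hold even at absolute zero; one molecule made from two has more vibrations than the two had together. Over 22,029 computed steps of every class in which two molecules become one (up to 28 non-hydrogen atoms), the corrections centre on a median of +4.5 kcal/mol, with four in five between +3.4 kcal/mol and +5.6 kcal/mol; for a step whose class is not counted, that gives: electronic reaction energy plus 4.5 kcal/mol, margin 1.1 kcal/mol. That count is mostly of cycloadditions, though, and a whole class of any kind can lie outside its margin. Narrowed to this class (4,083 counted steps) the median correction is +5.1 kcal/mol and four in five fall between +3.6 kcal/mol and +5.6 kcal/mol; this step lies over that range. For a further step of the class: add 5.1 kcal/mol to its electronic reaction energy to obtain the one with zero-point energy; margin 1.5 kcal/mol, that range's farthest reach from its median; the two margins come from how far the corrections scatter; the error of the level itself is in neither. Worked on this step, the rule by the count of molecules gives -39.4 kcal/mol; computed: -38.2 kcal/mol; 1.2 kcal/mol apart, outside the count's margin of 1.1 kcal/mol. The class's rule on this step: -43.9 kcal/mol plus 5.1 kcal/mol gives -38.8 kcal/mol, 0.6 kcal/mol from the computed -38.2 kcal/mol, inside the class's margin of 1.5 kcal/mol; on this step the class's rule is the closer of the two; since the class's margin is the longer side of the class's range, a step beyond the end nearer the median can still lie inside that margin.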